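`C[C@@H:2]1[N:7]=[N:1][CH2:8][CH:4]=[C:5]1C1CC1>>C/[CH:2]=[C:5](/C1CC1)[CH:4]=[CH2:8].[N:7]#[N:1]`

`C[C@@H:2]1[N:7]=[N:1][CH2:8][CH:4]=[C:5]1Br>>C/[CH:2]=[C:5](/Br)[CH:4]=[CH2:8].[N:7]#[N:1]`

Taken from left to right as drawn, the one reaction is a retro-Diels-Alder loss of dinitrogen from a 3,6-dihydropyridazine to a diene and so is the other.

One group separates the two structures: the cyclopropyl member has a cyclopropyl ring on C5, and the bromo member has a bromine atom on that carbon. On the left-hand side of each reaction stands one molecule, a six-membered ring with two adjacent nitrogen atoms. On the right-hand side stand two molecules: an open-chain diene and dinitrogen. The same bonds change in both members. C2-N7 and C8-N1 are present on the left-hand side and gone on the right-hand side. N1-N7 is a double bond on the left-hand side and a triple bond on the right-hand side. C2-C5 and C4-C8 are single bonds on the left-hand side and double bonds on the right-hand side. C5-C4 is a double bond on the left-hand side and a single bond on the right-hand side. The changed group stands on C5 on both sides. C5 is itself an atom whose bonds change, through C2-C5 and C5-C4, and it is bonded directly to C2, the carbon that loses its bond to N7. In the diene, the group stands on an inner carbon of the chain C2, C5, C4, C8.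

Reactants and products keep the structures optimised at B3LYP-D3(BJ)/def2-SVP, at whichever level their energy is computed; the four reaction energies are electronic energies, computed for the gas phase; two reaction energies within 1.0 kcal/mol of each other are too close to call; otherwise the more negative one is named as the lower; both reaction energies are defined alike: the difference between the separate, relaxed molecules of the two sides, with the left-hand side subtracted.

The cyclopropyl member has a reaction energy of -34.5 kcal/mol at B3LYP/def2-SVP, the bromo member one of -35.7 kcal/mol: a difference of 1.2 kcal/mol, and the bromo member lies lower.

Taken at B3LYP-D3(BJ)/def2-SVP, the reaction energy is -30.0 kcal/mol in the cyclopropyl member's case and -31.2 kcal/mol in the bromo member's: a difference of 1.2 kcal/mol, and the bromo member lies lower.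

On paper, the bromo member's reaction forwards and the cyclopropyl member's backwards add up to an exchange, whose energy is the bromo member's reaction energy less the cyclopropyl member's.

The step from B3LYP/def2-SVP to B3LYP-D3(BJ)/def2-SVP changes the reaction energy of the cyclopropyl member by +4.5 kcal/mol and that of the bromo member by +4.5 kcal/mol: the difference stays at -1.2 kcal/mol, the same to the tenth.

Within the class (315 counted pairs from 253 reactions), 0.4 kcal/mol is the median size of a difference's change, 4.3 kcal/mol that of a reaction energy's shift; in eight pairs out of ten the change is 0.9 kcal/mol or less; of 237 pairs with a lower member at B3LYP/def2-SVP, that member is still the lower at B3LYP-D3(BJ)/def2-SVP in 217, the other one in none, and the call is too close in 20; this pair was itself counted.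

If a further pair from the class is to be judged, the difference at B3LYP/def2-SVP is kept as the estimate at B3LYP-D3(BJ)/def2-SVP, with 0.9 kcal/mol either way covering eight cases out of ten; in 217 of the 237 ranked pairs the lower member stays the same; the 0.4 kcal/mol of a difference compares with 4.3 kcal/mol for a reaction energy on its own: at least double; the counts compare one setting with the other and give no verdict on either level.

The rule holds exactly here: the difference is the same to the tenth at both settings; and the bromo member keeps the lower reaction energy from B3LYP/def2-SVP to B3LYP-D3(BJ)/def2-SVP.

How often such an estimate holds was counted on some computed cases of the class; for further cases it may hold less often.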